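Reading the drawing for what surrounds the reacting carbons: `C[C:1]1=[C:11](c2cccnc2)[CH2:8][CH:10]=[CH:2][CH2:6]1>>C[c:1]1[c:11](-c2cccnc2)[cH:8][cH:10][cH:2][cH:6]1.[H][H]`. The step drawn here, read from left to right, is a loss of dihydrogen from a cyclohexa-1,4-diene to an arene.

C6 and C8 are the two methylene carbons of the six-membered ring in the reactant, and on each path round the ring two atoms lie between them. C8 is bonded to C11, which carries a pyridine ring, attached through the carbon meta to its nitrogen. C6 is bonded to C1, which carries a methyl group. The remaining neighbours, C10 and C2, each carry one hydrogen. Drawn double are C11-C1 and C2-C10. Note to self: the hydrogens that matter are H8 on C8 and H6 on C6. C8-H8 breaks, C6-H6 breaks, and H8-H6 forms as the new bond, giving dihydrogen as one product. C8-C11, C8-C10, C1-C6 and C6-C2 are drawn single in the reactant and gain double-bond character in the arene. C11-C1 and C2-C10 stand there as ring bonds of the arene. The other product is a benzene ring with the methyl group on C1 and the pyridine ring on C11, adjacent carbons.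

No structure was relaxed in a solvent model: each such model acts on the gas-phase geometries as they are; one level serves throughout, B3LYP-D3(BJ)/def2-SVP, and the energies are electronic; barriers are heights above the reactant at its lowest located minimum. This step's barrier stands at 45.2 kcal/mol in the gas phase and at 44.9 kcal/mol in a conductor-like polarizable continuum model of acetonitrile; the shift with the change of medium is -0.3 kcal/mol. Across the 117 steps counted in this class, the barrier shifts by a median of -0.3 kcal/mol, in eight of ten steps by -0.5 kcal/mol to -0.1 kcal/mol; this step, itself counted, lies within that span. When a further step of the class is taken up, the estimate of the barrier in the conductor-like model of acetonitrile is the value in the gas phase less 0.3 kcal/mol; that estimate has a margin of 0.2 kcal/mol, the farthest that the span runs from its median; the margin takes up the spread of the shift: how near a continuum model comes to a real solvent is another matter; more than half of the median shift is margin here (0.2 kcal/mol of 0.3 kcal/mol): the direction carries to a further step, the size much less so. For the step at hand, 45.2 kcal/mol less 0.3 kcal/mol gives 44.9 kcal/mol, the very value computed in the conductor-like model of acetonitrile, to the tenth; had nothing been taken off, 0.3 kcal/mol would lie between the two.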